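The alkyne `[CH:5]#[C:2]C(F)(F)F` carries a trifluoromethyl group on C2 and a hydrogen on the terminal carbon C5, and these two carbons share the triple bond. The borane `C[BH:7]C` has two methyl groups and the hydrogen H7 on B7, which makes three bonds at a neutral boron. The reaction as drawn is `FC(F)(F)[C:2]#[CH:5].C[BH:7]C>>C[B:7](C)/[CH:5]=[CH:2]/C(F)(F)F`. As drawn, from left to right, this step is a hydroboration of an alkyne by a free monomeric borane, boron and hydrogen adding to one side over four centres. The new bond C5-B7 joins boron to the terminal carbon, the new bond C2-H7 places the hydrogen on the carbon that bears the trifluoromethyl group, and B7-H7 breaks. In the product `C[B:7](C)/[CH:5]=[CH:2]/C(F)(F)F`, C5 bears boron with its two methyl groups and its own hydrogen, C2 bears the trifluoromethyl group and the former H7, and C5-C2 is a double bond. Gas phase, electronic energies, barriers from the separated molecules; the geometries come from B3LYP-D3(BJ)/def2-SVP. This step's barrier is 7.7 kcal/mol at B3LYP/def2-SVP and 2.3 kcal/mol at B3LYP-D3(BJ)/def2-SVP: it moves by -5.4 kcal/mol. The median move among 126 steps of its class computed alike is -6.3 kcal/mol; the middle eight tenths reach from -8.4 kcal/mol to -5.3 kcal/mol: this step lies inside that span. For a next step computed alike, put the B3LYP-D3(BJ)/def2-SVP barrier at the B3LYP/def2-SVP barrier plus the class's median, allowance 2.1 kcal/mol: of the steps counted, eight of ten or more bear that out. The bare distance between this step's two barriers is 5.4 kcal/mol; adding the median gives 1.4 kcal/mol and leaves 0.9 kcal/mol: within the allowance. This step is one of the 126 steps counted.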